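Put yourself in the forecaster's seat, with nothing but two drawn molecules in front of you. The forecaster thought at once of a dipole meeting an alkene, with two new bonds closing a ring. Before we follow that thought, let us fix the names: partner A is `[CH2-:5][N+:9]#[C:1]C`, which bears C1, C5 and N9, and partner B is `[CH2:4]=[C:6](C)[N+](=O)[O-]`, which bears C4 and C6. Read the drawing with me. C5 is a methylene end with a formal negative charge, N9 next to it has the formal positive charge, and C1 is triply bonded to N9 and has a methyl group. In the other molecule C4 is a methylene end, and C6 has both a methyl group and the nitro group. The bonds C1-C6 and C5-C4 form, and the product `CC1=NCC[C@@]1(C)[N+](=O)[O-]` is a five-membered ring.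

What did the forecaster make of this? The forecaster reasoned that C5 would be the nucleophilic end of the dipole and C4 the electrophilic end of the alkene, but it was probably mistaken about C5, since the nucleophilic end of a simple nitrile ylide is usually the nitrile carbon, here C1. It reasoned that the nitro group should pull density out of the double bond, and that it should steady negative charge on C6 once C5 attacks C4. Following its premise about C5, the forecaster expected the filled orbital of the dipole and the empty orbital of the alkene to pair up with their weight on C5 and C4. The forecaster therefore expected a short C5-C4 contact at the saddle point. For C1-C6 it expected a long contact, since the forecaster judged C6 to be encumbered by its two groups, and since it thought C1 would turn electrophilic only once charge had left the dipole. Such a well-paired couple, the forecaster argued, should meet a low barrier, and it expected the saddle point to come early along the path.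

Now to the optimised structure. Where do the two contacts stand? At the end that has the nitro group, the saddle point shows a C1-C6 distance of 2.56 Å at the transition state. The forecast of 2.85 Å for C1-C6 was 0.29 Å too long. At the two methylene ends you find a C5-C4 distance of 2.50 Å. For this contact, the forecast of 2.25 Å for C5-C4 was 0.25 Å too short.

How far have the bonds come? A word on the bookkeeping: the charges are IAO charges and the bond orders are of Wiberg's kind, in the IAO basis, at B3LYP-D3(BJ)/def2-SVP. On that scale C1-C6 stands at 12% of its change in bond order at the transition state, and C5-C4 stands at 23% of its change in bond order. You can also follow the electrons between the molecules, where partner A has given up 0.23 e of charge at the transition state. As for the place of the saddle point on the path, the blind forecast that the transition state would be early holds: the saddle point is early.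

That leaves the height of the climb. Note the convention down: energies are given in electronic energy at ωB97M-V/def2-TZVP//B3LYP-D3(BJ)/def2-SVP in the gas phase, unless something else is named, and a barrier is counted from the complex of the two partners. How does the height depend on the method? Here on the geometries optimised at B3LYP-D3(BJ)/def2-SVP, the saddle point's and those of the minima on both sides, the barrier in electronic energy above the complex of the two partners in the gas phase comes to 2.6 kcal/mol at B3LYP-D3(BJ)/def2-SVP, 2.0 kcal/mol at B3LYP-D3(BJ)/6-31G(d), 3.3 kcal/mol at M06-2X/6-31G(d), 4.0 kcal/mol at ωB97X-D/6-311+G(d,p) and 4.4 kcal/mol at ωB97M-V/def2-TZVP. The value to keep in your notes is a 4.4 kcal/mol barrier in electronic energy above the complex of the two partners at ωB97M-V/def2-TZVP//B3LYP-D3(BJ)/def2-SVP in the gas phase. The blind forecast of 6.0 kcal/mol for the barrier in electronic energy above the complex of the two partners at ωB97M-V/def2-TZVP//B3LYP-D3(BJ)/def2-SVP in the gas phase was 1.6 kcal/mol too high, which counts as a hit.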